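Question: how does the ring closure of `N/C(O)=C\CC=O` to `N[C@]1(O)O[C@@H]2C[C@@H]21` run along its path, where does its transition state lie, and how high is the barrier?

Start with the groups on the reacting atoms, as labelled in `N/[C:1](O)=[CH:3]\C[CH:2]=[O:4]>>N[C@:1]1(O)[O:4][C@@H:2]2C[C@@H:3]21`. C1 carries an amino group and a hydroxyl group and is drawn with a double bond to C3. C3 bears one hydrogen and is joined through a methylene group to C2. C2 is the aldehyde carbon, drawn with a double bond to O4. In the product C2-C3 forms and C1-O4 forms. C1-C3 drops to a single bond, and C2-O4 drops to a single bond. The four reacting atoms make up a ring of four atoms.

What would one expect from these structures alone? The forecaster reasoned that the two groups on C1 push electron density onto C3. The forecaster thought that C3 would therefore attack the aldehyde carbon as the opening event. It reasoned that O4 would swing onto C1 only once charge separation had built up. The path was expected to pass through a single transition state and to run in two stages. The forecaster judged that the two small fused rings would make the product costly. The forecaster argued that this cost should push the transition state to the product side, that is, late. On the same grounds the barrier was expected to be high.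

Now follow the path from the reactant end. Two conventions are needed: what follows is electronic energy at B3LYP-D3(BJ)/def2-SVP in the gas phase wherever nothing else is named, with each barrier counted from the minimum at the reactant end of the path, and the bond orders are of Wiberg's kind, in the IAO basis. The thing to look at near the start of the stretch is where the two pairs of atoms stand: 2% into the stretch of the path in which the bonds change, the electronic energy at B3LYP-D3(BJ)/def2-SVP in the gas phase stands at 24.3 kcal/mol above the minimum at the reactant end of the path; C2-C3 is 2.11 Å long (bond order 0.13), C1-O4 is 2.60 Å long (0.03).

Next comes the top of the path. The calculation gives a 55.1 kcal/mol barrier in electronic energy above the minimum at the reactant end of the path at B3LYP-D3(BJ)/def2-SVP in the gas phase. On the same geometries it gives a 52.1 kcal/mol barrier in electronic energy above the minimum at the reactant end of the path at ωB97M-V/def2-TZVP//B3LYP-D3(BJ)/def2-SVP in the gas phase. On the height: the blind forecast of 40.0 kcal/mol for the barrier in electronic energy above the minimum at the reactant end of the path at B3LYP-D3(BJ)/def2-SVP in the gas phase came out 15.1 kcal/mol too low.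

Where on the stretch does this top lie? According to the calculation, the transition state comes at 54% of the stretch of the path in which the bonds change. On its position: the blind forecast that the transition state would be late does not hold: judged by how far the bond changes have come, the transition state is central.

How do the two new bonds compare at that place? The bond orders say that at the transition state, C1-O4 is less advanced than C2-C3. The calculation also locates the midpoint of each change: C2-C3 reaches half of its change at 42% of the stretch of the path in which the bonds change, and C1-O4 reaches half of its change at 69% of that stretch. On the sequence: the blind forecast that C2-C3 would change before C1-O4 along the path has the numbers leaning its way: they put C2-C3 ahead, though not by enough on every measure for a firm call. On the form of the path: the forecast that the path would run in two stages does not hold: along the path the bonds change in one stage.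

What remains is the product end of the stretch, where the same two distances and the energy are worth reading once again: 97% into the stretch of the path in which the bonds change, the electronic energy at B3LYP-D3(BJ)/def2-SVP in the gas phase stands at 37.4 kcal/mol above the minimum at the reactant end of the path; C2-C3 is 1.50 Å long (bond order 0.95), C1-O4 is 1.65 Å long (0.73).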